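How much does the barrier of this double hydrogen transfer between `CC(=O)O` and `C=CC` depend on the level of theory?

Let us take it slowly and begin with the drawn structures. In `C[C:8](O)=[O:5]`, C8 carries a methyl group and a hydroxyl group, and it is double-bonded to O5. In `C[CH:4]=[CH2:7]`, C4 carries a methyl group and H4, and it is double-bonded to C7, which carries H7 and one further hydrogen. H4 leaves C4 for O5, and H7 leaves C7 for C8. So two bonds form, C8-H7 and O5-H4, and two break, C7-H7 and C4-H4. C4-C7 rises to a triple bond, and C8-O5 drops to a single bond. The products are `CC(O)O` and `C#CC`. At the saddle point, the reacting atoms form a ring of six atoms.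

The saddle point and the minima on both sides were optimised at B3LYP-D3(BJ)/def2-SVP, and every other level is a single point on those geometries. What does each of the other levels do to the barrier? How high is the barrier at each one? And what energy separates the two sides? One convention comes before any energy: unless something else is named, an energy here is an electronic energy at B3LYP-D3(BJ)/def2-SVP in the gas phase, and a barrier is counted from the separated molecules.

Begin with the shifts, and with B3LYP/def2-SVP, which shares its basis set with the level of the geometries: set against B3LYP-D3(BJ)/def2-SVP, B3LYP/def2-SVP//B3LYP-D3(BJ)/def2-SVP raises the barrier, counted from the separated molecules, by 3.7 kcal/mol, both in electronic energy in the gas phase. The two remaining levels share a different basis set. Take M06-2X/def2-TZVP next: set against B3LYP-D3(BJ)/def2-SVP, M06-2X/def2-TZVP//B3LYP-D3(BJ)/def2-SVP raises the barrier, counted from the separated molecules, by 3.9 kcal/mol, both in electronic energy in the gas phase. Then comes ωB97M-V/def2-TZVP: set against B3LYP-D3(BJ)/def2-SVP, ωB97M-V/def2-TZVP//B3LYP-D3(BJ)/def2-SVP raises the barrier, counted from the separated molecules, by 6.1 kcal/mol, both in electronic energy in the gas phase.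

Now for the barriers themselves, in the same order: on the geometries optimised at B3LYP-D3(BJ)/def2-SVP, the saddle point's and those of the minima on both sides, the barrier in electronic energy above the separated molecules in the gas phase comes to 70.6 kcal/mol at B3LYP-D3(BJ)/def2-SVP, 74.3 kcal/mol at B3LYP/def2-SVP, 74.5 kcal/mol at M06-2X/def2-TZVP and 76.7 kcal/mol at ωB97M-V/def2-TZVP.

That leaves the energy between the two sides of the step. The calculation arrives at a 45.4 kcal/mol reaction energy in electronic energy between the separate, relaxed molecules of the two sides at B3LYP-D3(BJ)/def2-SVP in the gas phase. Beside it stands a 45.2 kcal/mol reaction energy in electronic energy between the separate, relaxed molecules of the two sides at B3LYP/def2-SVP//B3LYP-D3(BJ)/def2-SVP in the gas phase. The next entry is a 37.7 kcal/mol reaction energy in electronic energy between the separate, relaxed molecules of the two sides at M06-2X/def2-TZVP//B3LYP-D3(BJ)/def2-SVP in the gas phase. The series closes with a 40.8 kcal/mol reaction energy in electronic energy between the separate, relaxed molecules of the two sides at ωB97M-V/def2-TZVP//B3LYP-D3(BJ)/def2-SVP in the gas phase.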